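As drawn, both reactants are three-membered ring ketones: the hydroxy member is `O=[C:8]1[CH2:2][CH:9]1O` and the amino member is `N[CH:9]1[C:8](=O)[CH2:2]1`. The ring consists of the carbonyl carbon C8, the methylene carbon C2 that bears H2, and C9. The group that varies sits directly on C9, an atom that gives up one bond and receives another. Between reactant and product C9-C8 breaks, C2-H2 breaks and C9-H2 forms, and the ring opens to a ketene, `O=[C:8]=[CH:2][CH2:9]O` or `N[CH2:9][CH:2]=[C:8]=O`. At the saddle point the reacting atoms C9, C8, C2 and H2 make up a ring of four atoms.

The forecaster reasoned that the carbonyl oxygen would draw the electron pair of the stretching ring bond toward C8. It reasoned that C9 would be left as the electron-poor centre of the transition state. A lone pair on the group at C9 should then stabilise that centre. The forecaster judged nitrogen to be the more willing donor of the two heteroatoms, and it expected neither group to do much for the saturated reactant. The forecaster expected the amino member to reach its transition state more readily, with a clear gap between the two barriers.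

For the energies, what follows is electronic energy at B3LYP-D3/TZVP in the gas phase wherever nothing else is named, with each barrier counted from the reactant as the data set optimised it on its own. The energies are the RGD1 data set's own, at B3LYP-D3/TZVP; the set assigned each saddle point to its reaction with a trained classifier and reports no path followed from any of them at a DFT level; bond orders and charges are ours, at B3LYP-D3(BJ)/def2-SVP on the data set's geometries. On the ranking of the two members: the blind forecast that the amino member would have the lower barrier holds: the barrier in electronic energy at B3LYP-D3/TZVP in the gas phase (above the reactant as the data set optimised it on its own) for the hydroxy member, 50.7 kcal/mol, is higher than that for the amino member, 49.3 kcal/mol. As to the size of the difference, the blind forecast of 4.0 kcal/mol for the gap by which the amino member would lie below the other, both barriers taken in electronic energy at B3LYP-D3/TZVP in the gas phase (above the reactant as the data set optimised it on its own), came out 2.6 kcal/mol too large. Set side by side, the barrier in electronic energy at B3LYP-D3/TZVP in the gas phase (above the reactant as the data set optimised it on its own) of the hydroxy member lies 1.4 kcal/mol above that of the amino member.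

The two saddle points can now be examined bond by bond; by bond order is meant the Wiberg bond order in the IAO basis, by charge the IAO charge, at B3LYP-D3(BJ)/def2-SVP on the data set's geometries. The varied group stands on C9. The bond to ask about next is C9-C8, the ring bond that breaks at this carbon. In the calculation, at the transition state of the hydroxy member, C9-H2 is further along than C9-C8, and at the transition state of the hydroxy member, C2-H2 is further along than C9-C8. The amino member gives the corresponding finding: C9-H2 is further along than C9-C8 at the transition state of the amino member, and at the transition state of the amino member, C9-C8 is less advanced than C2-H2. For the two bonds to the migrating hydrogen, C2-H2 and C9-H2 are about equally far along at the transition state of the hydroxy member. In distances, C9-H2 at the transition state of the hydroxy member, 1.20 Å, is shorter than C2-H2, 1.45 Å, while C9-H2 at the transition state of the amino member, 1.20 Å, is shorter than C2-H2, 1.46 Å. Across the pair, the two members are about the same in the C9-H2 distance, the C2-H2 distance, the C9-C8 distance, the charge on H2 and the charge on C2, all at the transition state. On the position of the saddle point between the two sides, the transition state is central in both members.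

One quantity at the substituted carbon separates the members: the charge on C9 at the transition state of the hydroxy member, 0.00 e, is more positive than that at the transition state of the amino member, -0.10 e. The neighbouring carbonyl carbon appears as C8 with a charge of 0.31 e at the transition state of the hydroxy member and as C8 with a charge of 0.33 e at the transition state of the amino member. By these charges, the forecaster's guess that C9 would be the electron-poor centre of the transition state does not hold. What remains is the energy of the ketene side, where the reaction energy in electronic energy at B3LYP-D3/TZVP in the gas phase (between the molecules of the two sides, each as the data set optimised it on its own) for the amino member, -21.8 kcal/mol, and that for the hydroxy member, -21.4 kcal/mol, are about the same.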